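The reaction is drawn as `CO[C:8]1=[C:9](COC(C)=O)[C@H:4]2CC[C@@H:7]1[C:3]2=[O:6]>>CO[C:8]1=[CH:7]CC[CH:4]=[C:9]1COC(C)=O.[C-:3]#[O+:6]`. Next to the reacting atoms stand two groups: a methoxy group on C8 and, on C9, a methylene carrying an acetate ester. C8 and C9 are joined by a ring double bond, C9 is bonded to C4, and C8 is bonded to C7. C4 and C7 each carry one hydrogen, and each is bonded to C3, the carbonyl carbon of a ketone whose oxygen is O6. A chain of two methylene groups also links C4 to C7. C4, C7, C8, C9 and these two methylene carbons make up a six-membered ring, and C3 joins C4 to C7 across it. C3, C4, C9, C8 and C7 make up a five-membered ring. In the reaction C4-C3 and C7-C3 break, and C3 departs with O6 as carbon monoxide, whose carbon-oxygen bond is drawn triple, with a formal charge on each atom. The six-membered ring remains as the other product, now a diene: C4-C9 rises to a double bond, C8-C7 rises to a double bond, and C9-C8 drops to a single bond, with C4 and C7 each bearing one hydrogen.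

For this reaction's class there is a card (a summary in numbers, counted over reactions of one class), made from 33 reactions that we computed ourselves; as drawn, each is a cheletropic loss of carbon monoxide from a cyclic ketone to a diene; these reactions all start from a 7-norbornenone with groups on both carbons of the double bond; their size: 15 to 19 non-hydrogen atoms in all. At ωB97M-V/def2-TZVP//B3LYP-D3(BJ)/def2-SVP in the gas phase, all energies are electronic; a barrier counts from the minimum at the reactant end of the path. From 35.6 kcal/mol to 39.3 kcal/mol run the middle eight tenths of the card's barriers; the median of all is 38.1 kcal/mol. Tried on its own members, each left out in turn, the median of the others misses the calculated barrier by 1.2 kcal/mol on the mean; 82% of these estimates lie within two kcal/mol. The estimate for this reaction is 38.1 kcal/mol: the median of the members beside it. Computed, this reaction's barrier comes to 35.4 kcal/mol. Among the card's barriers this one lies under the lower end of the span that holds eight of ten. Estimate and calculation lie 2.7 kcal/mol apart, the estimate too high; on the mean the card errs by 1.2 kcal/mol, so this miss is the larger. The two breaking bonds go by length on the card: the shorter of each reaction with the shorter ones, the longer with the longer; at the saddle point, eight of ten of the card's reactions show the shorter breaking bond (C4-C3 here) at 1.96 Å to 2.10 Å; estimate 2.05 Å, calculation 2.01 Å; eight of ten of the card's reactions show the longer breaking bond (C7-C3 here) at 2.11 Å to 2.27 Å; estimate 2.16 Å, calculation 2.15 Å.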